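The bonds to account for in `C[C:1]1=[CH:5]C[CH:2]=[CH:9]1.CC(=O)OC[CH:6]=[O:4]>>CC(=O)OC[C@H:6]1[C@H:5]2C[C@H:2]([CH:9]=[C:1]2C)[O:4]1` are C5-C6 and C2-O4: both form. I read the rest off the drawing. In the diene `C[C:1]1=[CH:5]C[CH:2]=[CH:9]1`, C1 and C5 share a double bond, and so do C2 and C9. C5 and C2 are its two ends, and they take the new bonds. In the carbonyl compound `CC(=O)OC[CH:6]=[O:4]`, C6 and O4 are the atoms that receive them. C6-O4 drops to a single bond. C5-C1 and C9-C2 drop to single bonds. C1-C9 rises to a double bond.

Now the one change. The diene stays as it is. The group on C6 is acetoxymethyl in the compound above and oxazol-2-yl in `[O:4]=[CH:6]c1ncco1`. C6 takes a new bond, so the group sits right on a reacting atom. O4 is next to it. C2 and C5 lie across the new bonds from it.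

That leaves me with questions. Does swapping this group move the barrier? Does it touch only the bond at C6, or also the bond at O4? How evenly do the two new bonds grow in each member?

I take the barrier now. Unless the sentence names something else, read every energy as electronic energy at ωB97M-V/def2-TZVP on geometries from B3LYP-D3(BJ)/def2-SVP in the gas phase and every barrier as measured from the separated molecules. The members are compared by their exo transition states, and the endo ones are left out. The calculation is plain on the effect: going from the acetoxymethyl member to the oxazol-2-yl member lowers the barrier in electronic energy above the separated molecules at ωB97M-V/def2-TZVP//B3LYP-D3(BJ)/def2-SVP in the gas phase by 1.4 kcal/mol, from 18.1 kcal/mol to 16.7 kcal/mol.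

Next I go to the transition states. By bond order is meant the Wiberg bond order in the IAO basis, at B3LYP-D3(BJ)/def2-SVP. I start at the carbon that carries the group, with C5-C6. How far has it come in each member? The two members are about the same in the mean share of their change in bond order that the two forming bonds have made and the share of its change in bond order that C5-C6 has made, all at the transition state. Within the acetoxymethyl member, which of the two forming bonds has come further? There, C5-C6 is further along than C2-O4 at the transition state of the acetoxymethyl member.

I move one atom along, to O4. How far has C2-O4 come? Here the members part: the share of its change in bond order that C2-O4 has made at the transition state of the oxazol-2-yl member, 40%, is larger than that at the transition state of the acetoxymethyl member, 31%.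

Now I put the two forming bonds side by side. How evenly do they change? The synchronicity at the transition state of the oxazol-2-yl member, 0.87, is larger than that at the transition state of the acetoxymethyl member, 0.73. And where on the path does each saddle point stand? For this step, the transition state is central in both members.

I follow the step to its end, at `CC(=O)OC[C@@H]1O[C@H]2C=C(C)[C@@H]1C2` and `CC1=C[C@H]2C[C@@H]1[C@H](c1ncco1)O2`. How do the two ends of the path compare? The reaction energy in electronic energy between the separate, relaxed molecules of the two sides at ωB97M-V/def2-TZVP//B3LYP-D3(BJ)/def2-SVP in the gas phase for the acetoxymethyl member, -14.4 kcal/mol, and that for the oxazol-2-yl member, -14.1 kcal/mol, are about the same.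

One check remains, on the method that made the geometries. For the barriers there, the barrier in electronic energy above the separated molecules at B3LYP-D3(BJ)/def2-SVP in the gas phase for the acetoxymethyl member, 14.2 kcal/mol, and that for the oxazol-2-yl member, 13.9 kcal/mol, are about the same.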